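`[CH2:3]=[N+:8]=[N-:4].FC(F)[C:2]#[CH:7]>>FC(F)[C:2]1=[CH:7][N:4]=[N:8][CH2:3]1`

`C[Si](C)(C)[CH:3]=[N+:8]=[N-:4].FC(F)[C:2]#[CH:7]>>C[Si](C)(C)[C@@H:3]1[N:8]=[N:4][CH:7]=[C:2]1C(F)F`

One class holds both reactions shown: taken from left to right as drawn, either one is a 1,3-dipolar cycloaddition of a diazo compound to an alkyne.

The hydrogen member and the trimethylsilyl member start from one and the same alkyne, with a C2-C7 triple bond, the difluoromethyl group on C2 and a hydrogen on C7. On the left-hand side of each reaction, this alkyne stands beside a diazo compound, a chain of C3, N8 and N4 with a positive formal charge on N8 and a negative one on N4. On the right-hand side stands one molecule, a five-membered ring that runs C2, C7, N4, N8, C3 and back to C2. The ring has two bonds that the left-hand side lacks: C3-C2 forms, and N4-C7 forms. The C3-N8 double bond drops to a single bond. C2-C7, triple on the left, is a double bond on the right. The two formal charges are gone. The one group changed between the members stands on C3. In the hydrogen member, C3 carries two hydrogens on the left-hand side and one of them is this group; both are still there in the ring. In the trimethylsilyl member, the trimethylsilyl group takes the place of that hydrogen, bonded through silicon to C3 on both sides, directly on an atom whose bonds change.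

In the solvent model no structure is relaxed again: reactants and products stand as optimised in the gas phase; a difference of 1.0 kcal/mol or less is too close to call; above that, the lower reaction energy is the more negative or less positive one; neither the kind of energy nor the level changes: each number is an electronic reaction energy at B3LYP-D3(BJ)/def2-SVP; for both members the reaction energy is taken between the separate, relaxed molecules of the two sides, right-hand side less left-hand side.

The hydrogen member has a reaction energy of -58.7 kcal/mol in the gas phase, the trimethylsilyl member one of -62.7 kcal/mol; the two differ by 4.0 kcal/mol, with the trimethylsilyl member the lower.

In a conductor-like polarizable continuum model of toluene, -59.5 kcal/mol is computed as the reaction energy of the hydrogen member, -63.5 kcal/mol as that of the trimethylsilyl member; the two differ by 4.0 kcal/mol, with the trimethylsilyl member the lower.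

The difference, the trimethylsilyl member's reaction energy less the hydrogen member's, is what a formal exchange would cost or give: the trimethylsilyl member's reaction forwards together with the hydrogen member's backwards.

As the medium changes, the hydrogen member's reaction energy shifts by -0.8 kcal/mol, the trimethylsilyl member's by -0.8 kcal/mol; the difference is -4.0 kcal/mol both times: unchanged to the tenth.

For this class the count runs over 329 pairs, which draw on 315 reactions: a pair's difference changes by a median of 0.3 kcal/mol, against 0.5 kcal/mol for a reaction energy alone, both as sizes; in eight pairs out of ten the change is 0.8 kcal/mol or less; a lower member can be named in the gas phase in 261 pairs: in the conductor-like model of toluene the same member is lower in 241, the other in none, and the call is too close in 20; this pair is part of that count.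

For one more pair from the class, estimate the difference in the conductor-like model of toluene by the one in the gas phase; eight times out of ten the two lie within 0.8 kcal/mol; the ranking is kept in 241 of 261 ranked pairs; for a single reaction energy the median shift is 0.5 kcal/mol, above the difference's 0.3 kcal/mol yet under two times that; the accuracy of the continuum model is not what these counts test.

The rule holds exactly here: the difference is the same to the tenth at both settings; in the gas phase as in the conductor-like model of toluene, the lower reaction energy belongs to the trimethylsilyl member.

How often such an estimate holds was counted on some computed cases of the class; for further cases it may hold less often.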